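`CO[CH2:9][C:7][Cl:6]`

H9-C7 forms in the reaction `CO[CH2:9][C:7][Cl:6]>>CO/[CH:9]=[CH:7]/[Cl:6]`. H9-C9 breaks in the same step. The step drawn here, read from left to right, is a 1,2-shift of hydrogen in a singlet carbene. The reactant, `CO[CH2:9][C:7][Cl:6]`, is a chlorocarbene: C7 is the carbene carbon, carrying Cl6 and C9 as its two substituents and, as drawn, bearing no hydrogen. C9 is a methylene carbon, holding H9, a second hydrogen, the oxygen of the methoxy group, and C7. The product, `CO/[CH:9]=[CH:7]/[Cl:6]`, is an open-chain alkene with a chlorine atom on one alkene carbon and a methoxy group on the other. H9 passes from C9 to C7, leaving each of these two carbons with one hydrogen. C9-C7, a single bond in the reactant, rises to a double bond in the product. That double bond is drawn with the methoxy group and Cl6 on opposite sides. The comparison is of electronic energies in the gas phase; both levels are run on one set of geometries, from B3LYP-D3(BJ)/def2-SVP; by reaction energy is meant the difference between the reactant and the product, each at its lowest located minimum. This step's reaction energy is -64.0 kcal/mol at B3LYP-D3(BJ)/def2-SVP and -60.7 kcal/mol at ωB97M-V/def2-TZVP: the reaction energy shifts by +3.3 kcal/mol. Within the class, over 117 counted steps, the shift has its median at +3.7 kcal/mol; +2.6 kcal/mol to +5.4 kcal/mol holds eight of ten; among those counted, this step lies inside that span. For a further step in this class, the reaction energy at ωB97M-V/def2-TZVP is estimated as the one at B3LYP-D3(BJ)/def2-SVP plus 3.7 kcal/mol; 1.7 kcal/mol is the margin (how far that span reaches from its median); the margin is on the shift between the two levels alone, not on how accurate either level is. This step by the rule: -64.0 kcal/mol plus 3.7 kcal/mol comes to -60.3 kcal/mol; at ωB97M-V/def2-TZVP the calculation gives -60.7 kcal/mol, a gap of 0.4 kcal/mol, inside the margin.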